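`FC(F)(F)C[C:5](CC(F)(F)F)=[O+:7][O-:2]`

Which bonds have to be made here, and which broken? Look at C5-O2 and C5-O7 in the step as drawn: `FC(F)(F)C[C:5](CC(F)(F)F)=[O+:7][O-:2]>>FC(F)(F)C[C:5]1(CC(F)(F)F)[O:2][O:7]1`. The step drawn here, read from left to right, is a closure of a carbonyl oxide to a dioxirane. Start on the left. What is the reactant? It is a neutral molecule with separated formal charges: C5 is joined by a double bond to O7, O7 bears a formal plus charge, and O7 is joined by a single bond to O2, which bears a formal minus charge. What else sits at C5? Two identical trifluoroethyl groups, each attached through its methylene carbon and each ending in a trifluoromethyl group. Now the right side. The product has a three-membered ring of one carbon and two oxygens, and it carries no formal charge. Which bond is new? C5-O2 forms, and it closes that ring. And what of C5-O7? C5-O7 drops to a single bond. Is any bond gone? None is: every pair of atoms joined on the left is still joined on the right. Count the neighbours of C5: three on the left, four on the right, and all four bonds are single. Each reaction energy is taken between the reactant and the product, each at its lowest located minimum; one set of geometries, optimised at B3LYP-D3(BJ)/def2-SVP, serves both levels; all energies are electronic energies in the gas phase. This step's reaction energy reads -28.8 kcal/mol at M06-2X/def2-TZVP and -27.3 kcal/mol at ωB97M-V/def2-TZVP: a shift of +1.5 kcal/mol. In this class, with 32 steps counted, the median shift is +1.3 kcal/mol and eight of ten fall between +1.0 kcal/mol and +1.4 kcal/mol; among those counted, this step lies over that span. On a further step of the class, its reaction energy at M06-2X/def2-TZVP plus 1.3 kcal/mol stands for the one at ωB97M-V/def2-TZVP, with a margin of 0.3 kcal/mol, as far as that span reaches from the median; such a margin covers the move from one level to the other and says nothing of the error left at the second. On this step: -28.8 kcal/mol plus 1.3 kcal/mol gives -27.5 kcal/mol, where ωB97M-V/def2-TZVP gives -27.3 kcal/mol, a gap of 0.2 kcal/mol, inside the margin; without the median shift the two values lie 1.5 kcal/mol apart; a step beyond the span's end nearer the median can still lie inside the margin, which is the span's longer side.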